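Let us put both reactions on the board, beginning with the 3,3-dimethylbutyl member: `CC(C)(C)[CH2:4][CH2:6][O:8][C:3](C(F)(F)F)=[O:1]>>CC(C)(C)[CH:4]=[CH2:6].FC(F)(F)[C:3](=[O:8])[OH:1]`. Beneath it goes the cyclobutyl member: `FC(F)(F)[C:3](=[O:1])[O:8][C@H:6]1CC[CH2:4]1>>FC(F)(F)[C:3]([OH:1])=[O:8].C1C[CH:4]=[CH:6]1`. The acyl half is identical in the two drawings: C3 bears the trifluoromethyl group, O1 and O8. The change lies in the group on O8, and that group contains C6 and C4 themselves. In the 3,3-dimethylbutyl member, C6 is a methylene carbon between O8 and C4, and C4 is a methylene carbon bearing a carbon with three methyl groups. In the cyclobutyl member, C6 and C4 are neighbours in a four-membered ring, and that ring stays in the product, now holding a double bond. H4-O1 forms, while H4-C4 and C6-O8 break. C4-C6 rises to a double bond, O8-C3 rises to a double bond, and C3-O1 drops to a single bond. At the transition state, the reacting atoms form a ring of six atoms.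

What does exchanging the open chain for the ring do to the barrier? And what happens at C6, the carbon attached to O8? For the energies, the level is ωB97M-V/def2-TZVP//B3LYP-D3(BJ)/def2-SVP in the gas phase and the energies are given in electronic energy, unless something else is named; a barrier is counted from the reactant at its lowest located minimum. Going from the 3,3-dimethylbutyl member to the cyclobutyl member raises the barrier in electronic energy above the reactant at its lowest located minimum at ωB97M-V/def2-TZVP//B3LYP-D3(BJ)/def2-SVP in the gas phase by 1.8 kcal/mol, from 49.5 kcal/mol to 51.3 kcal/mol. A second pair of barriers belongs on the board beside these: the barrier in electronic energy above the reactant at its lowest located minimum at B3LYP-D3(BJ)/def2-SVP in the gas phase for the 3,3-dimethylbutyl member, 46.7 kcal/mol, and that for the cyclobutyl member, 47.2 kcal/mol, are about the same.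

Now we look inside each transition state, and by bond order is meant the Wiberg bond order in the IAO basis, by charge the IAO charge, at B3LYP-D3(BJ)/def2-SVP. The changed group holds C6, so we begin with C6-O8. How does it stand against the forming bond? At the transition state of the 3,3-dimethylbutyl member, H4-O1 is less advanced than C6-O8. And against the other breaking bond? At the transition state of the 3,3-dimethylbutyl member, C6-O8 is further along than H4-C4. Turning to the cyclobutyl member, at the transition state of the cyclobutyl member, H4-O1 is less advanced than C6-O8. Where along the path do the two saddle points stand? The transition state is central in both members. We can also set the members side by side on overall progress and on the other atoms: the two members are about the same in the mean share of their change in bond order that the three forming and breaking bonds have made, the charge on H4, the charge on C4, the charge on O8, the charge on O1 and the synchronicity, all at the transition state.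

Where does each step end? The reaction energy in electronic energy between the separate, relaxed molecules of the two sides at ωB97M-V/def2-TZVP//B3LYP-D3(BJ)/def2-SVP in the gas phase for the 3,3-dimethylbutyl member, 18.6 kcal/mol, is lower than that for the cyclobutyl member, 26.1 kcal/mol. That leaves the carbon we asked about at the start. The charge on C6 at the transition state of the cyclobutyl member, 0.10 e, is more positive than that at the transition state of the 3,3-dimethylbutyl member, -0.04 e. Does the charge on C6 go along with the barrier here?

In this pair the lower barrier in electronic energy above the reactant at its lowest located minimum at ωB97M-V/def2-TZVP//B3LYP-D3(BJ)/def2-SVP in the gas phase goes with the more negative charge on C6 at the transition state.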